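The bonds to be made and broken stand in `CN[CH:6]([OH:2])[CH2:3][CH:9]=[O:4]>>[OH:4][CH:9]=[CH2:3].CN[CH:6]=[O:2]`. O4-H2 forms. O2-H2 breaks, and C3-C6 breaks. The bonds that change in this step: a hydrogen-oxygen bond forms, a carbon-carbon bond breaks, a hydrogen-oxygen bond breaks, a carbon-carbon single bond becomes a double bond, a carbon-oxygen single bond becomes a double bond and a carbon-oxygen double bond becomes a single bond; the members of its class, steps that start from one molecule, drawn from two public data sets and recomputed here, share this pattern. In the steps of one class the same bonds change and the same ones share an atom; the members have at most 10 non-hydrogen atoms. The reactant is an open chain of three carbons. C6 carries the hydroxyl oxygen O2, a methylamino group and one hydrogen; C3 is a methylene group joining C6 to C9; C9 is an aldehyde carbon, bearing one hydrogen and the carbonyl oxygen O4. H2 is the hydroxyl hydrogen on O2, and its new partner O4 stands at the other end of the chain. At the saddle point the reacting atoms form a ring of six atoms: O2, H2, O4, C9, C3 and C6. Cleavage of C3-C6 gives two molecules. One is the enol `[CH2:3]=[CH:9][OH:4]`: O4 now bears the former H2 as a hydroxyl group, C9-O4 drops to a single bond, and C9-C3 rises to a double bond, with C3 as a terminal methylene group. The other is the formamide `CN[CH:6]=[O:2]`: C6-O2 rises to a double bond, and C6 is now a carbonyl carbon bearing hydrogen and the methyl-substituted nitrogen. Barriers from the minimum at the reactant end of the path, in electronic energy, in the gas phase, on geometries optimised at B3LYP-D3(BJ)/def2-SVP. This step's barrier reads 17.8 kcal/mol at B3LYP/def2-SVP and 17.4 kcal/mol at B3LYP-D3(BJ)/def2-SVP, a move by -0.4 kcal/mol. For that change the class's median is -0.5 kcal/mol over 36 steps computed alike; eight of ten lie between -0.8 kcal/mol and 0.0 kcal/mol; this step lies inside that span. The class's median move is small, -0.5 kcal/mol, so it is the allowance that counts; what carries over to a next step computed alike is the barrier at B3LYP/def2-SVP plus the class's median, with an allowance of 0.5 kcal/mol, as an estimate of the barrier at B3LYP-D3(BJ)/def2-SVP: in the class itself that held for eight of ten or more of the steps. This step's own barriers, 17.8 kcal/mol at B3LYP/def2-SVP and 17.4 kcal/mol at B3LYP-D3(BJ)/def2-SVP, differ by 0.4 kcal/mol; the sum with the median, 17.3 kcal/mol, is 0.1 kcal/mol off, within the allowance. This step is one of the 36 steps counted.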